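Which bonds have to be made and broken, and between which atoms, in `[H]/[N:1]=[C:3](\C)[C:8]1(N)C[C:9]1=C>>C=[C:9]1C[C:8](N)=[C:3](C)[NH:1]1`?

A carbon-nitrogen bond forms, a carbon-carbon bond breaks, a carbon-carbon single bond becomes a double bond and a carbon-nitrogen double bond becomes a single bond: this step and the other members of its class, steps that start from one molecule, taken from a public data set and computed anew, share this pattern of bonds. For the class it counts which bonds change and which of them share an atom, nothing else in the molecule; no member has more than 10 non-hydrogen atoms.

N1-C9 is the bond to be made, C8-C9 the bond to be broken. N1 and C9 are unbonded in the reactant, and C3 and C8 link them.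

What carries these atoms in the reactant? The molecule is built on a three-membered carbon ring of C8, C9 and a methylene group. C9 bears an exocyclic methylene group through a carbon-carbon double bond. C8 bears an amino group and, outside the ring, C3. C3 bears a methyl group and a double bond to N1, and N1 bears one hydrogen.

What happens at the reacting atoms? C8-C9 breaks and the three-membered ring opens, while N1-C9 forms. C8-C3 rises to a double bond, and N1-C3 drops to a single bond. At the saddle point N1, C3, C8 and C9 form a ring of four atoms.

What is new in the product? It holds a five-membered ring closed by N1-C9, in which N1 bears a hydrogen, C3 the methyl group, C8 the amino group and C9 the exocyclic methylene group.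

In this class one molecule passes through the saddle point; level, geometries and harmonic frequencies: B3LYP-D3(BJ)/def2-SVP, gas phase; both barriers count from the minimum at the reactant end of the path. To the electronic barrier is added the change in zero-point energy, the energy that a molecule's vibrations keep even at absolute zero. With zero-point energy the barrier of this step reads 57.9 kcal/mol, in electronic energy 59.5 kcal/mol: they differ by the correction, -1.6 kcal/mol. 281 steps counted for the class: a median correction of -2.1 kcal/mol, four in five between -3.2 kcal/mol and -1.4 kcal/mol; this step's correction lies inside that range. The rule to carry over: electronic barrier less 2.1 kcal/mol gives the barrier with zero-point energy, within 1.1 kcal/mol for at least four in five counted steps. On this step the rule predicts 57.4 kcal/mol, the calculation finds 57.9 kcal/mol, 0.5 kcal/mol away, inside the margin.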